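Bonds first, and here is the step, a ruthenium hydride meeting an acetyl indole with a benzyl group on its ring nitrogen: `C[C:6](c1cn(Cc2ccccc2)c2ccccc12)=[O:4].[RuH:3]1<-2<-3<-4<-5<-6(<-[c]7([cH]6[cH]5[c]4(C(C)C)[cH]3[cH]27)C)<-[NH:5](CC[O]1)C>>C[C@H:6](c1cn(Cc2ccccc2)c2ccccc12)[OH:4].[Ru:3]<-1<-2<-3<-4<-56([O]CC[N:5]6C)<-[c]6(C)[cH]1[cH]2[c]3([cH]5[cH]46)C(C)C`. In the drawing C6-H3 and O4-H5 form, and Ru3-H3 and N5-H5 break. The change drawn is a transfer of two hydrogens, one from ruthenium and one from nitrogen, to a carbonyl group. The ligands of Ru3 at the start include cymene and an amino alkoxide, and Ru3 also carries H3 directly, while N5 of the amino alkoxide carries H5 and a methyl group. The origin of geometries and energies is a neural network potential, OrbMol v2. On the ketone side, C6 holds O4, a methyl group and the indole. After the step, C6 holds the former H3 as well, O4 holds the former H5, and N5 keeps its methyl group and its bond to Ru3. At the start and at the end the two molecules make up one complex.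

The forecaster saw the structures, the type of step, the method and a remark on the start, and no number. The forecaster judged H3 quite hydridic, with a strongly donating cymene ring and an alkoxide on a neutral metal. It reasoned that H5 on N5, only modestly acidic, already sat in a hydrogen bond to O4 before the step, which made the transfer concerted and outer-sphere, with the hydride leading and the proton following at little extra cost. It judged the carbonyl a poor acceptor, as the indole nitrogen pushes electron density through the ring into C6 and O4, and it expected the methyl and aromatic groups to crowd C6. It reasoned that reduction gave up this conjugation, which raised the barrier against a simple aryl ketone, while contact between the aromatic ring on C6 and the cymene ring, probably present before the step too, helped only slightly. It expected a moderate climb from the bound complex, and a mildly uphill step in which a strong hydrogen bond from the new alcohol to N5 or the alkoxide oxygen steadied an electron-poor metal fragment. From that uphill step it inferred a somewhat late saddle point.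

Now the calculation, geometry first. How far along are the two hydrogens? At the transition state the hydride lies nearer to carbon than to the metal but still bridges both, and the proton is on the move. C6-H3 is 1.20 Å at the transition state, and Ru3-H3 is 1.99 Å in the transition state. At the saddle point O4-H5 measures 1.39 Å, and N5-H5 is 1.14 Å at the saddle. The angle Ru3-H3-C6 is 152° in the transition structure, and the angle N5-H5-O4 measures 172° in the transition state. O4-C6 comes to 1.33 Å at the saddle, and Ru3-N5 measures 2.12 Å in the transition structure. In the arrangement computed, the aromatic ring on C6 faces the ring ligand of Ru3. No bond lengths are given for the start and the end, as too few were checked. On C6-H3 at the saddle point the forecaster said 1.50 Å, which is 0.30 Å too long, and for Ru3-H3 at the saddle point the forecast stood at 1.76 Å, 0.23 Å too short.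

OrbMol v2 approximates ωB97M-V/def2-TZVPD; a small network taught at this level on like steps corrected its electronic energies. Energies next, for the whole step. Barriers count from the first minimum, as gas-phase electronic energy. The profile opens with a climb of 17.5 kcal/mol to the saddle point. The start is one located arrangement of the partners, in one conformer, which need not be the lowest. The guess of 12.0 kcal/mol for the barrier ended up 5.5 kcal/mol too low. The profile also holds a barrier of 13.3 kcal/mol for the way back. Counted from the start, the final form is 4.2 kcal/mol higher, and for the end minus the start the forecast stood at 5.0 kcal/mol, 0.8 kcal/mol too high. The electronic energies hold no zero-point energy, while a hydrogen moves in this step. A stop on the way, at an ion pair in which only the hydride has moved, is not ruled out by this method, and it would mean a second saddle point.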